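Start with the groups on and beside the reacting atoms, read off the step as drawn: `C[Si](C)(C)[C:3]1=[CH:5][CH:6]=[CH:1][C@@H:4]1[SiH3:8]>>C[Si](C)(C)[C:3]1=[CH:4][C@@H:1]([SiH3:8])[CH:6]=[CH:5]1`. The reactant has a ring of five carbons, C3, C5, C6, C1 and C4, with double bonds between C3 and C5 and between C1 and C6. C4 is the saturated ring carbon: it bears one hydrogen and the silyl group, whose silicon is Si8 and carries three hydrogens. Beside it on one side stands C3, which bears a trimethylsilyl group and no hydrogen. On the other side stands C1, which bears one hydrogen. C5 and C6 bear one hydrogen each. As drawn, from left to right, this step is a [1,5]-sigmatropic shift of a silyl group around a cyclopentadiene ring.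

C1 and C4 are direct ring neighbours, so Si8 passes from one ring carbon to the adjacent one. Si8-C1 forms and Si8-C4 breaks. In the ring, C4-C3 rises to a double bond and C6-C5 rises to a double bond, while C1-C6 drops to a single bond and C5-C3 drops to a single bond. Every ring hydrogen stays on its carbon, and the trimethylsilyl group stays on C3. The product has C1 as its saturated ring carbon, bearing one hydrogen and the silyl group, and C4, still with its one hydrogen, is now doubly bonded to C3. The two silicon-bearing carbons are ring neighbours in the reactant; in the product C4 stands between them. C4 in the reactant and C1 in the product are each drawn as a stereocentre.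

Geometries from B3LYP-D3(BJ)/def2-SVP; on them electronic energies in the gas phase, barriers from the reactant at its lowest located minimum. From B3LYP-D3(BJ)/def2-SVP to ωB97M-V/def2-TZVP this step's barrier goes from 14.5 kcal/mol to 12.6 kcal/mol: by -1.9 kcal/mol. Of its class 212 steps are computed alike: for them that move has a median of -1.7 kcal/mol, and eight of ten lie between -2.6 kcal/mol and -1.3 kcal/mol: this step lies inside that span. In eight of ten or more of these steps the class's median, added to the barrier at B3LYP-D3(BJ)/def2-SVP, gave the barrier at ωB97M-V/def2-TZVP to within 0.9 kcal/mol: on a next step of the class computed alike allow for that much. On this step itself 14.5 kcal/mol with the median added gives 12.8 kcal/mol, 0.2 kcal/mol from the 12.6 kcal/mol at ωB97M-V/def2-TZVP: within that allowance.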